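The ring to find is the one in which the bonds change, and the drawing of the step shows where it lies: `c1csc([C:7]#[N+:3][O-:2])c1.C[C:1]#[C:6]Br>>C[c:1]1[o:2][n:3][c:7](-c2cccs2)[c:6]1Br`. At the saddle point the reacting atoms form a ring of five atoms: C7, N3 and O2 from the left-hand molecule, C1 and C6 from the right-hand one. As drawn, from left to right, this step is a 1,3-dipolar cycloaddition of a nitrile oxide to an alkyne.

Start with the two molecules as drawn. C7 carries the thiophene ring and is joined to N3, which bears the positive charge, and N3 is joined to O2, which bears the negative one. In the other molecule C1 carries the methyl group and C6 carries the bromine. Two bonds form, C7-C6 and O2-C1, so the bromine ends up on the new ring beside the carbon with the thiophene, and the methyl group ends up on the carbon beside the oxygen. C7-N3 and C6-C1 are drawn triple on the left, and on the right both stand inside the new ring, along with N3-O2.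

What does it cost to bring these two molecules to the saddle point? How much energy comes out once the new ring is closed? And how far do those two numbers differ from one level of theory to another?

The structures of the saddle point and of the minima on both sides were optimised once, at B3LYP-D3(BJ)/def2-SVP, and every other level in this account is a single point on them. Here the level is B3LYP-D3(BJ)/def2-SVP in the gas phase, energies are told in electronic energy and a barrier is measured from the separated molecules, save where something else is named. The climb to the saddle point comes out as an 11.0 kcal/mol barrier at B3LYP-D3(BJ)/def2-SVP in the gas phase, in electronic energy, above the separated molecules. For the whole step the calculation finds a reaction energy of -83.2 kcal/mol at B3LYP-D3(BJ)/def2-SVP in the gas phase, in electronic energy, between the separate, relaxed molecules of the two sides.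

Now the other levels, one after another. The first single point carries a 16.8 kcal/mol barrier at B3LYP/6-31G(d)//B3LYP-D3(BJ)/def2-SVP in the gas phase, in electronic energy, above the separated molecules. The whole step then stands at a reaction energy of -79.9 kcal/mol at B3LYP/6-31G(d)//B3LYP-D3(BJ)/def2-SVP in the gas phase, in electronic energy, between the separate, relaxed molecules of the two sides. Set against B3LYP-D3(BJ)/def2-SVP, B3LYP/6-31G(d)//B3LYP-D3(BJ)/def2-SVP raises the barrier, counted from the separated molecules, by 5.8 kcal/mol; both barriers are in electronic energy in the gas phase.

Next in line comes an 8.8 kcal/mol barrier at B3LYP-D3(BJ)/6-31G(d)//B3LYP-D3(BJ)/def2-SVP in the gas phase, in electronic energy, above the separated molecules. Beside it stands a reaction energy of -87.8 kcal/mol at B3LYP-D3(BJ)/6-31G(d)//B3LYP-D3(BJ)/def2-SVP in the gas phase, in electronic energy, between the separate, relaxed molecules of the two sides. Set against B3LYP-D3(BJ)/def2-SVP, B3LYP-D3(BJ)/6-31G(d)//B3LYP-D3(BJ)/def2-SVP lowers the barrier, counted from the separated molecules, by 2.2 kcal/mol; both barriers are in electronic energy in the gas phase.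

Then the basis set changes, and the step carries a 12.9 kcal/mol barrier at B3LYP-D3(BJ)/def2-TZVP//B3LYP-D3(BJ)/def2-SVP in the gas phase, in electronic energy, above the separated molecules. For the whole step there is a reaction energy of -78.2 kcal/mol at B3LYP-D3(BJ)/def2-TZVP//B3LYP-D3(BJ)/def2-SVP in the gas phase, in electronic energy, between the separate, relaxed molecules of the two sides. Set against B3LYP-D3(BJ)/def2-SVP, B3LYP-D3(BJ)/def2-TZVP//B3LYP-D3(BJ)/def2-SVP raises the barrier, counted from the separated molecules, by 1.9 kcal/mol; both barriers are in electronic energy in the gas phase.

With the basis set of the optimisation kept and the functional swapped, the step shows an 11.9 kcal/mol barrier at PBE0-D3(BJ)/def2-SVP//B3LYP-D3(BJ)/def2-SVP in the gas phase, in electronic energy, above the separated molecules. The whole step comes to a reaction energy of -90.2 kcal/mol at PBE0-D3(BJ)/def2-SVP//B3LYP-D3(BJ)/def2-SVP in the gas phase, in electronic energy, between the separate, relaxed molecules of the two sides. Set against B3LYP-D3(BJ)/def2-SVP, PBE0-D3(BJ)/def2-SVP//B3LYP-D3(BJ)/def2-SVP moves the barrier, counted from the separated molecules, by 0.9 kcal/mol: the two values count as about the same; both barriers are in electronic energy in the gas phase.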